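Every bond stays put on both sides of this step, and start and end are drawn alike, with the same atoms joined in the same order. You asked: which of these two molecules has the higher barrier? Take `c1c[cH:9][c:6]([c:2]([F:4])c1)-[c:5]1[n:3]c(-c2nc(N)ncc2)s[c:8]1C(=[O:7])N`, compound P, and `c1c(Cl)ccc2[nH][c:15]([c:11](-[c:17]3[cH:13]ccc[c:14]3F)[c:12]21)C(O)=[O:10]`, compound Q. The step, each time, is a rotation around the bond that joins two aromatic rings, through the flat form. In both drawings the moving part is a single bond between a benzene ring and a five-membered aromatic ring, and that benzene ring carries one fluorine. The geometries and energies were taken from the neural network potential OrbMol v2. Each five-membered ring also holds a carbonyl group on a carbon beside the axis, as an amide in compound P and as a carboxylic acid in compound Q. The drawings part ways in the five-membered ring itself: compound P has a thiazole, while compound Q has the pyrrole ring of an indole, with a second benzene ring fused on.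

Begin with compound P and read round the C5-C6 bond atom by atom. Around C5-C6 of compound P, C2 bears a fluorine, C9 bears a hydrogen, C8 bears an acyl carbon and N3 is bare. Now follow the benzene ring round and watch both edges. Going through the plane brings C8 of compound P past C9 and N3 past C2. At the transition state the twist of one ring against the other of compound P comes to 2°; it is about 60° in the form it leaves and about 55° in the form it reaches. On the drawing, O7 is the carbonyl oxygen of the amide and H9 is the hydrogen on C9. On the edge where C8 of compound P faces C9, the closest contact at the transition state is O7···H9 at 2.20 Å. F4 is the fluorine on C2, and N3 is the thiazole nitrogen. At the saddle point, where N3 of compound P meets C2, N3···F4 is down to 2.60 Å. The torsion C8-C5-C6-C2 of compound P is -177° at the saddle. C5-C6 of compound P stays at 1.48 Å throughout. The angle C5-C6-C9 of compound P stays at 122° throughout. Now for the energy scale. Values are gas-phase electronic energy, counted from the first minimum. The step takes a climb of 5.1 kcal/mol to the saddle point for compound P. One starting conformer of each molecule was followed. The end of compound P lies at 0.4 kcal/mol against the start, which counts as level. The potential mimics ωB97M-V in def2-TZVPD.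

Turn to compound Q and read round the C11-C17 bond in the same way. Next to the axis of compound Q, C12 belongs to a fused ring, C15 bears an acyl carbon, C13 bears a hydrogen and C14 bears a fluorine. The carbon joined to C12 in the fused ring carries a hydrogen of its own. At the transition state C15 of compound Q faces C13 and C12 faces C14. At the transition state the twist of one ring against the other of compound Q comes to 4°; it is about 55° in the form it leaves and about 55° in the form it reaches. Here O10 is the carbonyl oxygen of the acid and H13 is the hydrogen on C13. On the edge where C15 of compound Q faces C13, the closest contact at the transition state is O10···H13 at 1.99 Å. The energy profile then gives a barrier of 14.3 kcal/mol for compound Q. End minus start of compound Q is 0.0 kcal/mol, too little to call one the lower. One way over the top was located in each molecule, and others may exist. The aminopyrimidine ring on the thiazole and the chlorine on the indole sit on the far parts of these drawings. The molecules differ in more than the groups next to the axis. Back to your question, then. Compound Q has the higher barrier, 9.2 kcal/mol above that of compound P.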